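Which bonds have to be made and broken in `C[C-:2]([CH:5]=[CH2:9])[N+:3]#[C:1]c1cccc(C#N)c1>>C[C:2]1=[CH:5][CH2:9][C:1](c2cccc(C#N)c2)=[N:3]1`? C1-C9 forms, and no bond breaks. C5-C9 drops to a single bond, C1-N3 drops from a triple to a double bond and C2-C5 rises to a double bond. The open chain runs through C9, C5, C2, N3 and C1, so its two ends are C9 and C1. C2 carries the methyl group and C1 carries the cyanophenyl ring. The product holds a five-membered ring with one nitrogen in it.

The step drawn here, read from left to right, is a 1,5-electrocyclisation of a C-vinyl nitrile ylide.

How high is the saddle point on the way to that ring, and what exactly does the word barrier stand for here? One saddle point can be quoted as several numbers, so the convention comes ahead of the height. What follows is electronic energy at ωB97M-V/def2-TZVP on geometries from B3LYP-D3(BJ)/def2-SVP in the gas phase, with each barrier counted from the reactant at its lowest located minimum, wherever nothing else is named. On that footing, the calculation finds a barrier of 9.3 kcal/mol at ωB97M-V/def2-TZVP//B3LYP-D3(BJ)/def2-SVP in the gas phase, in electronic energy, above the reactant at its lowest located minimum.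

How far does the kind of energy move this number? Next in line stands a barrier of 8.7 kcal/mol at ωB97M-V/def2-TZVP//B3LYP-D3(BJ)/def2-SVP in the gas phase, in electronic energy with zero-point energy, above the reactant at its lowest located minimum.

Enthalpy is the next kind, and the step has a barrier of 8.2 kcal/mol at ωB97M-V/def2-TZVP//B3LYP-D3(BJ)/def2-SVP in the gas phase, in enthalpy, above the reactant at its lowest located minimum.

What about free energy? Here the step has a barrier of 9.9 kcal/mol at ωB97M-V/def2-TZVP//B3LYP-D3(BJ)/def2-SVP in the gas phase, in free energy (harmonic, 1 atm), above the reactant at its lowest located minimum.

And the low modes? Their other treatment yields a barrier of 9.5 kcal/mol at ωB97M-V/def2-TZVP//B3LYP-D3(BJ)/def2-SVP in the gas phase, in free energy (low modes after Grimme, 1 atm), above the reactant at its lowest located minimum.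

One choice remains among the kinds of energy. The standard state of a free energy is the agreed pressure or concentration at which each dissolved species is counted. The second standard state yields a barrier of 9.9 kcal/mol at ωB97M-V/def2-TZVP//B3LYP-D3(BJ)/def2-SVP in the gas phase, in free energy (harmonic, 1 M), above the reactant at its lowest located minimum and a barrier of 9.5 kcal/mol at ωB97M-V/def2-TZVP//B3LYP-D3(BJ)/def2-SVP in the gas phase, in free energy (low modes after Grimme, 1 M), above the reactant at its lowest located minimum.

What do other levels make of the same geometries? The barrier in electronic energy above the reactant at its lowest located minimum in the gas phase, always with the saddle point and the minima on both sides as optimised at B3LYP-D3(BJ)/def2-SVP, comes to 11.6 kcal/mol at B3LYP-D3(BJ)/def2-SVP, 11.7 kcal/mol at B3LYP/6-31G(d), 11.7 kcal/mol at M06-2X/6-31G(d), 11.4 kcal/mol at ωB97X-D/def2-SVP and 9.3 kcal/mol at ωB97M-V/def2-TZVP.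

What does a continuum around the molecule do to the barrier? At B3LYP-D3(BJ)/def2-SVP, in electronic energy, the SMD (solvation model based on density) continuum model of acetonitrile in place of the gas phase moves the barrier, counted from the reactant at its lowest located minimum, by 0.3 kcal/mol: the two values count as about the same. Turning to the other solvent, at B3LYP-D3(BJ)/def2-SVP, in electronic energy, the SMD (solvation model based on density) continuum model of toluene in place of the gas phase moves the barrier, counted from the reactant at its lowest located minimum, by 0.7 kcal/mol: the two values count as about the same.

Where does the step lead once the ring has closed? The step has a -46.2 kcal/mol reaction energy at B3LYP-D3(BJ)/def2-SVP in the gas phase, in electronic energy, between the minima at the two ends of the path. The step shows a -53.9 kcal/mol reaction energy at ωB97M-V/def2-TZVP//B3LYP-D3(BJ)/def2-SVP in the gas phase, in electronic energy, between the minima at the two ends of the path.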